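Look at the drawing: `[C@H]1(O[C@H]2CO[C@H](c3ccc(c([c:1]3)OC[CH:4]=[CH2:3])OC)O[C@@H]2[C@@H](O)[C@@H]1O)O>>[C@@H]1(O)[C@H](O)O[C@H]2CO[C@H](c3ccc(OC)c4[c:1]3[CH2:3][CH:4]CO4)O[C@@H]2[C@H]1O`. What sits around the reacting atoms? C1 is a ring carbon of the arene with an open valence. On one side it has the ring carbon that carries the acetal ring system, and on the other the ring carbon that carries the ether oxygen. The methoxy group stands on the next ring carbon beyond. The ether oxygen bears a methylene, and that methylene bears C4, the inner carbon of the alkene. C3 is the terminal methylene end. Watch two bonds: C3-C1 forms, and C3-C4 drops to a single bond. The drawing shows a closure of a six-membered ring by an aryl radical on an allyl group.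

What would you expect from these structures? The forecaster reasoned that the aryl radical would be very reactive. An early transition state should therefore keep the forming bond long. The forecaster argued that the tether would work against the closure, and it judged that bringing C3 up to C1 would cost energy. A barrier should then come out above what the radical alone would need.

Now the saddle point: how far apart are C3 and C1 there? The optimised structure has C3-C1 at 2.36 Å at the saddle point and a C3-C4 distance of 1.34 Å at the saddle. The forecast of 2.32 Å for C3-C1 turned out 0.04 Å too short. For comparison, the reactant shows C3-C4 at 1.32 Å at the reactant end of the path. The product has C3-C1 measuring 1.51 Å at the end of the path and a C3-C4 distance of 1.49 Å at the end of the path.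

How high does the barrier lie? The measure is gas-phase electronic energy, from the minimum on the reactant side. The energies and geometries were obtained with OrbMol v2 (a neural network potential). Here the computation returns a 6.3 kcal/mol barrier. The blind guess of 8.5 kcal/mol for the barrier ended up 2.2 kcal/mol too high. And where does the step land? The closure comes with a reaction energy of -37.3 kcal/mol from start to end of the path. The barrier is that of one starting conformer. The potential mimics ωB97M-V in def2-TZVPD.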